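Which bonds change in the step `CC(C)[C:6](=[CH2:8])[CH2:2][O:9][S@:7](C)=O>>CC(C)[C:6]([CH2:8][S@@:7](C)(=O)=[O:9])=[CH2:2]`, and how high is its barrier?

The reactant is `[CH2:8]=[C:6]([CH2:2][O:9][S@:7](C)=O)C(C)C` and the product is `[CH2:2]=[C:6]([CH2:8][S:7](C)(=O)=[O:9])C(C)C`. In the reactant, C6 bears an isopropyl group and two further carbons: C8, a terminal methylene joined to C6 by a double bond, and C2, a methylene that carries O9. O9 links C2 to S7, and S7 bears a methyl group and a doubly bound oxygen. As drawn, from left to right, this step is a [2,3] rearrangement of an allyl sulfinate to an allyl sulfone. The bond C8-S7 forms, and S7 now bears C8, the methyl group and two doubly bound oxygens. C2-O9 breaks, and O9-S7 rises to a double bond. C8-C6 drops to a single bond and C6-C2 rises to a double bond, and C2 is the new terminal methylene. At the saddle point the reacting atoms C8, C6, C2, O9 and S7 form a ring of five atoms.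

The two barriers are taken from the reactant at its lowest located minimum; one level serves throughout, B3LYP-D3(BJ)/def2-SVP in the gas phase, for geometries and harmonic frequencies too; in this class one molecule passes through the saddle point. The zero-point energy is the vibrational energy left at absolute zero; the saddle point's share less the starting point's is added to the electronic barrier. The electronic barrier of this step, 34.9 kcal/mol, becomes 33.6 kcal/mol with zero-point energy: the correction amounts to -1.3 kcal/mol. 48 steps counted for the class: a median correction of -1.1 kcal/mol, four in five between -1.4 kcal/mol and -0.9 kcal/mol; this step's correction lies inside that range. An estimate for a further step of the class: its electronic barrier with 1.1 kcal/mol taken off, give or take 0.3 kcal/mol; at least four counted steps in five bear that out. What the median correction gives here, 33.8 kcal/mol, misses the computed 33.6 kcal/mol by 0.2 kcal/mol: inside the margin.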